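Bonds to make and break, read off `C[c:11]1[n:7][n:1][cH:6][n:3][n:10]1.[CH:2]#[CH:9]>>C[C@@:11]12[N:7]=[N:1][C@@H:6]([N:3]=[N:10]1)[CH:9]=[CH:2]2`: C11-C2 and C6-C9 form. The step drawn here, read from left to right, is a Diels-Alder reaction of an azine with an alkyne. The azine is a six-membered ring of C11, N7, N1, C6, N3 and N10, four nitrogens with the two carbons opposite each other. C11 bears a methyl group and C6 a hydrogen. The alkyne is acetylene, with one hydrogen each on C2 and C9. Nothing breaks outright: C11-N7, C11-N10, N1-C6 and N3-C6 drop to single bonds, N7-N1 and N10-N3 rise to double bonds, and C2-C9 drops to a double bond. The product is bicyclic, with C11 and C6 as bridgeheads linked by three two-atom bridges; C11 keeps its methyl group and C6 its hydrogen, each carbon now with four single bonds. Barriers from the separated molecules, in electronic energy, in the gas phase, on geometries optimised at B3LYP-D3(BJ)/def2-SVP. -6.6 kcal/mol: by so much this step's barrier moves from B3LYP/def2-SVP, 20.8 kcal/mol, to B3LYP-D3(BJ)/def2-SVP, 14.2 kcal/mol. Its class, 182 steps computed alike, has a median of -9.1 kcal/mol for that change, with eight of ten from -10.9 kcal/mol to -7.2 kcal/mol: this step lies over the upper end of that span. The B3LYP-D3(BJ)/def2-SVP barrier of a next step computed alike is estimated from its B3LYP/def2-SVP barrier by adding the class's median, and 1.9 kcal/mol is the allowance: eight of ten or more of the counted steps lay inside. Left as they are, this step's two barriers are 6.6 kcal/mol apart; adding the median gives 11.7 kcal/mol and leaves 2.5 kcal/mol: outside the allowance. The 182 steps counted include this step.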